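Methyl member: `CC1(C)C[C@H:6]2[C:8](=O)[O:5][C@@H:9]1[CH:3]=[CH:2]2>>O=[C:8]=[O:5].CC1(C)C[CH:6]=[CH:2][CH:3]=[CH:9]1`

Hydroxymethyl member: `C[C@@]1(CO)C[C@H:6]2[C:8](=O)[O:5][C@@H:9]1[CH:3]=[CH:2]2>>O=[C:8]=[O:5].C[C@@]1(CO)C[CH:6]=[CH:2][CH:3]=[CH:9]1`

The two reactions shown share their class: either one, taken from left to right as drawn, is a retro-Diels-Alder loss of carbon dioxide from the bicyclic adduct of a 2-pyrone and an alkene.

Same in both: one bicyclic lactone on the left-hand side; carbon dioxide plus a cyclohexadiene on the right-hand side; the same labelled atoms with the same bond changes. The lactone is a six-membered carbon ring of C2, C3, C9, a quaternary carbon, a methylene carbon and C6, with C8 and O5 bridging C6 and C9. Two single bonds are gone on the right-hand side: C6-C8 and C9-O5. C8 and O5 now belong to carbon dioxide, where O5-C8 rises to a double bond. In the six-membered ring, C6-C2 rises to a double bond, C3-C9 rises to a double bond, and C2-C3 drops to a single bond. The one changed group sits on the quaternary carbon: the methyl member has two methyl groups there, the hydroxymethyl member one methyl group and one hydroxymethyl group. On both sides of each reaction, that carbon is bonded directly to C9 and reaches C6 through the methylene carbon. The changed group therefore sits next to C9, on a carbon whose own bonds stay as drawn, and on the right-hand side it belongs to the cyclohexadiene.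

The same structures, those optimised at B3LYP-D3(BJ)/def2-SVP, are used at both levels; a reaction energy is, for both members, the difference between the separate, relaxed molecules of the two sides, left-hand side subtracted from right-hand side; what is compared throughout is the electronic reaction energy in the gas phase; lower means more negative or less positive, and a lower member is named only where the two differ by more than 1.0 kcal/mol.

At B3LYP-D3(BJ)/def2-SVP the reaction energy of the methyl member is -3.0 kcal/mol and that of the hydroxymethyl member -3.7 kcal/mol; the two differ by 0.7 kcal/mol: too close to call.

At ωB97M-V/def2-TZVP the methyl member shows a reaction energy of -1.6 kcal/mol, the hydroxymethyl member one of -3.0 kcal/mol; the hydroxymethyl member's reaction energy is the lower of the two, by 1.4 kcal/mol.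

Run the hydroxymethyl member's reaction forwards and the methyl member's backwards, on paper: the energy of that exchange is the hydroxymethyl member's reaction energy less the methyl member's.

The methyl member's reaction energy shifts by +1.4 kcal/mol between B3LYP-D3(BJ)/def2-SVP and ωB97M-V/def2-TZVP; the hydroxymethyl member's shifts by +0.7 kcal/mol; the difference was -0.7 kcal/mol and becomes -1.4 kcal/mol: a change of 0.7 kcal/mol.

For 115 counted pairs from 117 reactions of the class, a reaction energy shifts by 1.4 kcal/mol in the median, a difference by 0.4 kcal/mol (sizes only); eight in ten differences change by 0.7 kcal/mol at most; of 53 pairs with a lower member at B3LYP-D3(BJ)/def2-SVP, that member is still the lower at ωB97M-V/def2-TZVP in 46, the other one in none, and the call is too close in 7; this pair was itself counted for the class.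

For one more pair from the class, take the difference at ωB97M-V/def2-TZVP to be its value at B3LYP-D3(BJ)/def2-SVP: within 0.7 kcal/mol of that value eight times out of ten; the lower member stays the lower in 46 of 53 pairs that can be ranked; a difference changes by 0.4 kcal/mol in the median, a reaction energy on its own shifts by 1.4 kcal/mol: at least twice as much; what is measured is the change of level, not the error of either level.

This pair: a change of 0.7 kcal/mol in the difference, within the 0.7 kcal/mol that covers eight pairs in ten; at B3LYP-D3(BJ)/def2-SVP no lower member can be named, while at ωB97M-V/def2-TZVP the hydroxymethyl member lies lower.

How often such an estimate holds was counted on some computed cases of the class; for further cases it may hold less often.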